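Start with the structure as drawn, `C=C(OC)OC/C=C/c1ccoc1`, and its labelled form, `CO[C:5](=[CH2:1])[O:3][CH2:7]/[CH:4]=[CH:8]/c1ccoc1`. C5 bears a methoxy group, a double bond to the methylene end C1, and a single bond to O3. O3 is bonded to the methylene carbon C7, C7 is joined to C4, and C4 carries a double bond to C8. C8 ends this chain and bears a furan ring. C4 and C8 each carry one hydrogen, C1 and C7 each carry two, and C5 carries none.

Which atoms can reach which? Counting along the chain from C1 through C5, O3, C7 and C4 to C8 gives six atoms with a carbon at each end, so a ring of six can close if the two ends meet.

What must change? C1-C8 forms and O3-C7 breaks. C5-O3 rises to a double bond and C7-C4 rises to a double bond, while C1-C5 drops to a single bond and C4-C8 drops to a single bond. In the whole step, `CO[C:5](=[CH2:1])[O:3][CH2:7]/[CH:4]=[CH:8]/c1ccoc1>>CO[C:5]([CH2:1][C@H:8](c1ccoc1)[CH:4]=[CH2:7])=[O:3]`, C8 comes to bear the furan ring, a vinyl group made of C4 and C7, and the C1 methylene joined to the ester carbon C5.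

Do these bonds leave a choice? All of these changes are common to both paths, and the paths go by name: chair and boat, the shapes of the ring of six reacting atoms at the transition state. As drawn, the chair path leads to `[CH2:7]=[CH:4][C@H:8]([CH2:1][C:5](=[O:3])OC)c1ccoc1` and the boat path to `[CH2:7]=[CH:4][C@@H:8]([CH2:1][C:5](=[O:3])OC)c1ccoc1`, but these two structures are mirror images, and each path gives both from the achiral reactant.

What would one expect from the structures alone? The forecaster reasoned that a chair would let all six atoms stagger their substituents. It reasoned that a boat would force eclipsing between the two ends of the array. The forecaster expected that the furyl group on C8 could sit away from the ring in a chair, and that a boat would bring it towards C5 and its methoxy group. The forecaster judged that the chair path would have the lower barrier, with the margin enlarged by the furyl group and the methoxy group.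

What follows is electronic energy at ωB97M-V/def2-TZVP on geometries from B3LYP-D3(BJ)/def2-SVP in the gas phase wherever nothing else is named, with each barrier counted from the reactant at its lowest located minimum. On the order of the two barriers, the blind forecast that the chair path would have the lower barrier holds: the barrier in electronic energy above the reactant at its lowest located minimum at ωB97M-V/def2-TZVP//B3LYP-D3(BJ)/def2-SVP in the gas phase on the boat path, 27.2 kcal/mol, is higher than that on the chair path, 25.5 kcal/mol. The blind forecast of 4.0 kcal/mol for the gap by which the chair path would lie below the other, both barriers taken in electronic energy above the reactant at its lowest located minimum at ωB97M-V/def2-TZVP//B3LYP-D3(BJ)/def2-SVP in the gas phase, came out 2.3 kcal/mol too large.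

The two saddle points can now be set against each other. The barrier in electronic energy above the reactant at its lowest located minimum at ωB97M-V/def2-TZVP//B3LYP-D3(BJ)/def2-SVP in the gas phase of the chair path lies 1.7 kcal/mol below that of the boat path. In the calculation, the chair path is favoured over the boat path, of the paths computed. Taken with the method that supplied the geometries, the barrier in electronic energy above the reactant at its lowest located minimum at B3LYP-D3(BJ)/def2-SVP in the gas phase on the boat path, 21.6 kcal/mol, is higher than that on the chair path, 20.3 kcal/mol. How do the two paths end? The reaction energy in electronic energy between the separate, relaxed molecules of the two sides at ωB97M-V/def2-TZVP//B3LYP-D3(BJ)/def2-SVP in the gas phase on the boat path, -32.5 kcal/mol, and that on the chair path, -32.5 kcal/mol, are about the same.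

What does each path look like at its transition state? The bond orders are of Wiberg's kind, in the IAO basis and the charges are IAO charges, at B3LYP-D3(BJ)/def2-SVP. The transition state is early in both paths. The chair path arrives there with 2.53 Å for C1-C8 and 1.91 Å for O3-C7 at the chair transition state. In that structure, O3-C7 is further along than C1-C8 at the chair transition state. The boat path arrives there with 2.61 Å for C1-C8 and 1.93 Å for O3-C7 at the boat transition state. At the boat transition state, O3-C7 is further along than C1-C8.

Where do the two structures part ways? The two paths are about the same in the O3-C7 distance, the charge on C1, the charge on O3, the charge on C7 and the charge on C8, all at the transition state. The next distance to look at is C1-C8, the new bond. C1-C8 at the boat transition state, 2.61 Å, is longer than that bond at the chair transition state, 2.53 Å.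

Does the C1-C8 distance at the transition state go along with the barrier?

In this pair the lower barrier in electronic energy above the reactant at its lowest located minimum at ωB97M-V/def2-TZVP//B3LYP-D3(BJ)/def2-SVP in the gas phase goes with the shorter C1-C8 distance at the transition state.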